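Which bonds have to be made and broken is read from the labels in `CC(=O)[N:6]=[S@:8](c1ccccc1)[CH2:2][C:9](Cl)=[CH2:7]>>CC(=O)[N:6]([CH2:7][C:9](Cl)=[CH2:2])[S:8]c1ccccc1`. As drawn, from left to right, this step is a [2,3] rearrangement of an allyl sulfilimine to an N-allyl sulfenamide. C7-N6 is the new bond, and C2-S8 is lost. Both sides are neutral molecules built from the same atoms.

In the reactant, S8 has three partners: a phenyl ring, the methylene carbon C2, and N6, to which it is drawn with a double bond. The drawing also marks S8 as a stereocentre with a defined configuration. N6 has two partners, S8 and the carbonyl carbon of an acetyl group. C2 links S8 to C9, a carbon that bears a chlorine atom and is doubly bonded to C7. C7 is the methylene end of that alkene, with two hydrogens and no other partner.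

In the product, N6 has three partners: the acetyl carbonyl carbon, S8 and C7. S8 has two, N6 and the phenyl ring, and its bond to nitrogen is drawn single. The stereocentre mark is absent from this sulfur. C7 is now a methylene carbon linking N6 to C9. C7-C9 drops to a single bond, and C9-C2 rises to a double bond. C2 is now the methylene end of the alkene, with two hydrogens and C9 as its partners. The three-carbon unit is attached through C2 on the reactant side and through C7 on the product side.

One set of geometries, optimised at B3LYP-D3(BJ)/def2-SVP, serves both levels; a reaction energy is the difference between the reactant and the product, each at its lowest located minimum; the energies are electronic, in the gas phase. The reaction energy of this step is -25.9 kcal/mol at M06-2X/def2-TZVP, -24.1 kcal/mol at ωB97M-V/def2-TZVP; that is a shift of +1.8 kcal/mol. Among the 70 steps counted for this class, the shift has a median of +1.2 kcal/mol, eight of ten from +0.4 kcal/mol to +1.8 kcal/mol; among those counted, this step lies at the upper end of that span. For a further step of this class, the estimate of the reaction energy at ωB97M-V/def2-TZVP is the value at M06-2X/def2-TZVP plus 1.2 kcal/mol, allowing 0.8 kcal/mol, as far as that span reaches from the median; it is the shift's spread that the margin measures: how near either level comes to the true value is another matter; a margin of more than half the median (0.8 kcal/mol on 1.2 kcal/mol) leaves the sign of the shift settled in eight cases of ten and its size open between +0.4 kcal/mol and +1.8 kcal/mol: what carries over is which way, not how far. Worked on this step, -25.9 kcal/mol plus 1.2 kcal/mol makes -24.7 kcal/mol; at ωB97M-V/def2-TZVP the calculation gives -24.1 kcal/mol, a gap of 0.6 kcal/mol, inside the margin; taken over unchanged, the value at M06-2X/def2-TZVP would lie 1.8 kcal/mol from the one at ωB97M-V/def2-TZVP.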